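Study notes on this step, bonds to begin with. In `[CH:1]#[N+:8][O-:7].O=C1C=CC(=O)[CH:6]=[C:3]1F>>O=C1C=CC(=O)[C@@H:6]2[O:7][N:8]=[CH:1][C@:3]12F` the new bonds are C1-C3 and O7-C6, and no bond is drawn as breaking outright.

Reading the left side: C1 carries one hydrogen and is drawn triple to N8, N8 holds the formal plus charge, and O7 holds the formal minus charge. The other molecule is a six-membered carbon ring with two carbonyl groups. C3 bears the fluorine, C6 bears a hydrogen, and these two atoms are joined by a double bond, each of them next to a carbonyl carbon.

Reading the right side: C1-N8 is now drawn double, and C3-C6 drops to a single bond. C1, N8, O7, C6 and C3 make a five-membered ring that shares C3-C6 with the six-membered ring. C3 has four neighbours: the fluorine, C1, C6 and a carbonyl carbon. C6 has a hydrogen, O7, C3 and the other carbonyl carbon.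

The step drawn here, read from left to right, is a 1,3-dipolar cycloaddition of a nitrile oxide to an alkene.

At the saddle point the reacting atoms form a ring of five atoms. That saddle point and the minima on both sides were optimised at B3LYP-D3(BJ)/def2-SVP, and each other level here is a single point on those geometries. What does a change of level do to the barrier of this one saddle point? How high is the barrier at each level? And what does the reaction energy come to at each?

What follows is electronic energy at B3LYP-D3(BJ)/def2-SVP in the gas phase, with each barrier counted from the separated molecules, wherever nothing else is named.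

Shifts go down on the page ahead of the barriers. To begin with the basis set alone, with B3LYP-D3(BJ)/def2-SVP as the reference, B3LYP-D3(BJ)/6-31G(d)//B3LYP-D3(BJ)/def2-SVP gives a barrier, counted from the separated molecules, that is 2.0 kcal/mol lower, in electronic energy in the gas phase. The next basis set comes in here, and with B3LYP-D3(BJ)/def2-SVP as the reference, B3LYP-D3(BJ)/def2-TZVP//B3LYP-D3(BJ)/def2-SVP gives a barrier, counted from the separated molecules, that is 2.4 kcal/mol higher, in electronic energy in the gas phase. Changing the functional as well, with B3LYP-D3(BJ)/def2-SVP as the reference, PBE0-D3(BJ)/def2-TZVP//B3LYP-D3(BJ)/def2-SVP gives a barrier, counted from the separated molecules, that is 1.5 kcal/mol higher, in electronic energy in the gas phase. A further functional enters now, and with B3LYP-D3(BJ)/def2-SVP as the reference, ωB97M-V/def2-TZVP//B3LYP-D3(BJ)/def2-SVP gives a barrier, counted from the separated molecules, that is 4.3 kcal/mol higher, in electronic energy in the gas phase. The series ends on a level that keeps the reference's basis set and has its own functional: with B3LYP-D3(BJ)/def2-SVP as the reference, ωB97X-D/def2-SVP//B3LYP-D3(BJ)/def2-SVP gives a barrier, counted from the separated molecules, that is 3.6 kcal/mol higher, in electronic energy in the gas phase.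

Now the barriers themselves: keeping the structures of the saddle point and of the minima on both sides as B3LYP-D3(BJ)/def2-SVP gave them, the barrier in electronic energy above the separated molecules in the gas phase is 11.2 kcal/mol at B3LYP-D3(BJ)/def2-SVP, 9.2 kcal/mol at B3LYP-D3(BJ)/6-31G(d), 13.6 kcal/mol at B3LYP-D3(BJ)/def2-TZVP, 12.7 kcal/mol at PBE0-D3(BJ)/def2-TZVP, 15.5 kcal/mol at ωB97M-V/def2-TZVP and 14.8 kcal/mol at ωB97X-D/def2-SVP.

Then the two ends of the path, the separated molecules on the left and the product on the right. In the calculation the step has a reaction energy that comes to -29.3 kcal/mol in electronic energy between the separate, relaxed molecules of the two sides at B3LYP-D3(BJ)/def2-SVP in the gas phase. Next comes a reaction energy that comes to -34.1 kcal/mol in electronic energy between the separate, relaxed molecules of the two sides at B3LYP-D3(BJ)/6-31G(d)//B3LYP-D3(BJ)/def2-SVP in the gas phase. Then there is a reaction energy that comes to -26.4 kcal/mol in electronic energy between the separate, relaxed molecules of the two sides at B3LYP-D3(BJ)/def2-TZVP//B3LYP-D3(BJ)/def2-SVP in the gas phase. The change of functional brings a reaction energy that comes to -34.0 kcal/mol in electronic energy between the separate, relaxed molecules of the two sides at PBE0-D3(BJ)/def2-TZVP//B3LYP-D3(BJ)/def2-SVP in the gas phase. Beside it stands a reaction energy that comes to -37.1 kcal/mol in electronic energy between the separate, relaxed molecules of the two sides at ωB97M-V/def2-TZVP//B3LYP-D3(BJ)/def2-SVP in the gas phase. The series closes with a reaction energy that comes to -35.4 kcal/mol in electronic energy between the separate, relaxed molecules of the two sides at ωB97X-D/def2-SVP//B3LYP-D3(BJ)/def2-SVP in the gas phase.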